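What changes between the two sides of `CC(=O)[CH:5]=[N+:4]=[N-:2].CC(=O)N[C:6](C)=[CH2:8]>>CC(=O)N[C@:6]1(C)[N:2]=[N:4][C@H:5](C(C)=O)[CH2:8]1`, and how high is the barrier?

Two bonds have to be made, C5-C8 and N2-C6, and two double bonds, C5-N4 and C8-C6, each drop to a single bond. As drawn, from left to right, this step is a 1,3-dipolar cycloaddition of a diazo compound to an alkene.

Take the diazo compound. Its chain of three atoms runs C5, N4, N2. In the drawing C5 is joined to N4 by a double bond and N4 to N2 by a double bond, with a formal positive charge on N4 and a formal negative charge on N2. N2 is the end of the chain and bears nothing else. C5 carries one hydrogen and an acetyl group, whose carbonyl carbon is attached directly to C5. The carbon end of the chain is thus part of a ketone's side, and the nitrogen end is bare.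

The alkene is the second molecule. C8 is its methylene end, with two hydrogens and the double bond to C6. C6 carries a methyl group and the nitrogen of an acetamide group. That nitrogen keeps its hydrogen and its acetyl group, and a single bond joins it to C6 on both sides of the reaction.

The labels pair the ends: C5, the carbon end of the diazo chain, meets the methylene end C8, and N2, the nitrogen end, meets C6. At the saddle point the reacting atoms form a ring of five atoms, with the carbonyl group on C5 turned s-trans to the C5-N4 bond.

The product holds a new ring of five atoms, closed by C5-C8 and N2-C6, with N2 and N4 joined by a double bond. C5 now bears the acetyl group, one hydrogen, N4 and C8; C6 bears the methyl group, the amide nitrogen, N2 and C8. Both C5 and C6 are stereocentres as drawn.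

Both barriers count from the separated molecules, at B3LYP-D3(BJ)/def2-SVP, with geometries and harmonic frequencies of that level, as ideal gases at 298.15 K and 1 atm each; in this class two molecules meet at the saddle point. The Gibbs free energy of activation is the electronic barrier plus the changes in zero-point energy and thermal enthalpy, plus the entropy term, which is minus the temperature times the change in entropy. In electronic energy 14.1 kcal/mol, in free energy 29.9 kcal/mol: this reaction's correction comes to +15.8 kcal/mol. By itself the entropy term is +15.1 kcal/mol: two molecules that moved freely are one unit at the saddle point, and that motion is now vibration. Over 641 counted reactions of the class: a median of +14.4 kcal/mol, +13.4 kcal/mol to +15.5 kcal/mol for four in five; here it lies over that range. What to try on a further reaction of the class: add 14.4 kcal/mol, allow a margin of 1.1 kcal/mol; at least four cases in five stayed inside that. For this reaction the sum is 28.5 kcal/mol, the computed barrier 29.9 kcal/mol: a gap of 1.4 kcal/mol, outside the margin.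

How often such an estimate holds was counted on some computed cases of the class; for further cases it may hold less often.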